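I start with the drawing: `[CH:5]#[N+:2][CH2-:9].C[C:3](Oc1ccccc1)=[CH2:4]>>C[C@@:3]1(Oc2ccccc2)[CH2:9][N:2]=[CH:5][CH2:4]1`. On the left, C5 carries one hydrogen and is triple-bonded to N2, which bears the formal plus charge. N2 is joined to C9, a methylene end with the formal minus charge. In the second molecule, C3 carries a methyl group and a phenoxy group and is double-bonded to C4, a methylene end. Both substituents of that molecule stand on C3, and C4 carries hydrogens alone.

Which bonds must change? I compare the two sides. On the right, C5 is bonded to C4, and C9 is bonded to C3. I commit to two new bonds: C5-C4 forms and C9-C3 forms. C4-C3 drops to a single bond, and C5-N2 drops to a double bond. Now I walk round the ring of the product: C3, C9, N2, C5, C4. That makes five atoms, and one double bond to nitrogen remains in the ring.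

The step drawn here, read from left to right, is a 1,3-dipolar cycloaddition of a nitrile ylide to an alkene.

The structures take me this far. The energies are still open. How high is the barrier of this step? What energy separates the two sides? How far do these numbers differ from level to level?

The saddle point and the minima on both sides were optimised at B3LYP-D3(BJ)/def2-SVP. I begin there. Unless something else is named, an energy here is an electronic energy at B3LYP-D3(BJ)/def2-SVP in the gas phase and a barrier is counted from the separated molecules. The calculation gives a barrier of 8.9 kcal/mol at B3LYP-D3(BJ)/def2-SVP in the gas phase, in electronic energy, above the separated molecules. For the whole step I have a reaction energy of -66.5 kcal/mol at B3LYP-D3(BJ)/def2-SVP in the gas phase, in electronic energy, between the separate, relaxed molecules of the two sides.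

Every other level is a single point on those optimised structures. I take the basis set next, and the level to visit is B3LYP-D3(BJ)/def2-TZVP. The step now shows a barrier of 11.4 kcal/mol at B3LYP-D3(BJ)/def2-TZVP//B3LYP-D3(BJ)/def2-SVP in the gas phase, in electronic energy, above the separated molecules. Across the whole step stands a reaction energy of -61.7 kcal/mol at B3LYP-D3(BJ)/def2-TZVP//B3LYP-D3(BJ)/def2-SVP in the gas phase, in electronic energy, between the separate, relaxed molecules of the two sides. How far apart are the two barriers? Going from B3LYP-D3(BJ)/def2-SVP to B3LYP-D3(BJ)/def2-TZVP//B3LYP-D3(BJ)/def2-SVP, in electronic energy in the gas phase, raises the barrier, counted from the separated molecules, by 2.5 kcal/mol.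

Now I turn to another functional. With it the step has a barrier of 11.7 kcal/mol at ωB97X-D/def2-SVP//B3LYP-D3(BJ)/def2-SVP in the gas phase, in electronic energy, above the separated molecules. Between the two sides I now find a reaction energy of -75.0 kcal/mol at ωB97X-D/def2-SVP//B3LYP-D3(BJ)/def2-SVP in the gas phase, in electronic energy, between the separate, relaxed molecules of the two sides. One distance remains to be read, from the level where I began. Going from B3LYP-D3(BJ)/def2-SVP to ωB97X-D/def2-SVP//B3LYP-D3(BJ)/def2-SVP, in electronic energy in the gas phase, raises the barrier, counted from the separated molecules, by 2.8 kcal/mol. Outside that comparison, ωB97M-V/def2-TZVP, which benchmarks usually find more accurate, gives this step a reaction energy of -72.6 kcal/mol on the same geometries.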